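I start with the drawing. The step is `C[S@@:7](=[O:4])[CH2:5][CH2:1]c1c(F)c(F)c(F)c(F)c1F>>C[S:7][OH:4].Fc1c(F)c(F)c([CH:1]=[CH2:5])c(F)c1F`. S7 carries a methyl group and the oxygen O4, and it is bonded to the methylene carbon C5. C5 is bonded to C1. C1 carries H1 and the pentafluorophenyl ring. On the right, the former H1 is bonded to O4, S7 keeps its methyl group and O4, and the ring stays on C1. I commit to the bookkeeping: H1-O4 forms, H1-C1 breaks, C5-S7 breaks, S7-O4 drops to a single bond, and C1-C5 rises to a double bond.

The step drawn here, read from left to right, is a sulfoxide syn elimination.

One saddle point lies between these two ends. How high is it? From which point do I count? How far does the number move when I change the level, and then the medium?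

I need an energy now. Here the level is ωB97M-V/def2-TZVP//B3LYP-D3(BJ)/def2-SVP in the gas phase, energies are told in electronic energy and a barrier is measured from the reactant at its lowest located minimum, save where something else is named. For this molecule, the calculation finds a barrier that comes to 32.9 kcal/mol in electronic energy above the reactant at its lowest located minimum at ωB97M-V/def2-TZVP//B3LYP-D3(BJ)/def2-SVP in the gas phase.

Next, the zero. The reactant is a single molecule, and the path itself starts from a minimum of its own. That is a second starting point. From there, the step has a barrier that comes to 32.2 kcal/mol in electronic energy above the minimum at the reactant end of the path at ωB97M-V/def2-TZVP//B3LYP-D3(BJ)/def2-SVP in the gas phase.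

Now I keep the geometries and change the level. The barrier in electronic energy above the reactant at its lowest located minimum in the gas phase, always with the saddle point and the minima on both sides as optimised at B3LYP-D3(BJ)/def2-SVP, comes to 21.5 kcal/mol at B3LYP-D3(BJ)/def2-SVP, 27.7 kcal/mol at M06-2X/6-31G(d), 30.9 kcal/mol at M06-2X/def2-TZVP and 32.9 kcal/mol at ωB97M-V/def2-TZVP. I take the shifts against the geometry's own level one at a time. The small basis comes first: going from B3LYP-D3(BJ)/def2-SVP to M06-2X/6-31G(d)//B3LYP-D3(BJ)/def2-SVP, in electronic energy in the gas phase, raises the barrier, counted from the reactant at its lowest located minimum, by 6.2 kcal/mol. Then I take the same functional with the triple-zeta basis: going from B3LYP-D3(BJ)/def2-SVP to M06-2X/def2-TZVP//B3LYP-D3(BJ)/def2-SVP, in electronic energy in the gas phase, raises the barrier, counted from the reactant at its lowest located minimum, by 9.4 kcal/mol.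

The medium is the last thing I change. I begin with the polar solvent: the barrier, counted from the reactant at its lowest located minimum, rises by 2.8 kcal/mol on the way from the gas phase into a conductor-like polarizable continuum model of acetonitrile, at B3LYP-D3(BJ)/def2-SVP, in electronic energy. I stay with that solvent for one more pass: the barrier, counted from the reactant at its lowest located minimum, rises by 2.2 kcal/mol on the way from the gas phase into the SMD (solvation model based on density) continuum model of acetonitrile, at B3LYP-D3(BJ)/def2-SVP, in electronic energy. I move on to the other solvent and its two models. The barrier, counted from the reactant at its lowest located minimum, rises by 1.4 kcal/mol on the way from the gas phase into a conductor-like polarizable continuum model of toluene, at B3LYP-D3(BJ)/def2-SVP, in electronic energy. The barrier, counted from the reactant at its lowest located minimum, moves by 0.8 kcal/mol on the way from the gas phase into the SMD (solvation model based on density) continuum model of toluene, at B3LYP-D3(BJ)/def2-SVP, in electronic energy: the two values count as about the same.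

Where does the step lead? The elimination has a reaction energy of 13.0 kcal/mol in electronic energy between the minima at the two ends of the path at ωB97M-V/def2-TZVP//B3LYP-D3(BJ)/def2-SVP in the gas phase. It has a reaction energy of 1.5 kcal/mol in electronic energy between the minima at the two ends of the path at B3LYP-D3(BJ)/def2-SVP in the gas phase.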